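Notes to self on `N#Cc1ccc(/[CH:9]=[CH:6]/[CH2:8][Si:1](F)(F)F)cc1>>N#Cc1ccc([C@@H:9]([CH:6]=[CH2:8])[Si:1](F)(F)F)cc1`, reading outward from the reacting atoms. Si1 carries three fluorines and sits on C8, a methylene carbon with two hydrogens. C8 is joined to C6, and C6 to C9 by a trans double bond; C6 bears one hydrogen. C9 bears one hydrogen and a benzene ring, and that ring has a cyano group para to C9. The reactant is a neutral molecule: an allyl chain with a trifluorosilyl group at one end and a cyanophenyl group at the other, with no formal charge anywhere in the drawing. Silicon moves from one end of the three-carbon chain to the other: Si1-C8 breaks and Si1-C9 forms in the same step, C6-C9 drops to a single bond and C8-C6 rises to a double bond. New in the product is a terminal vinyl group made of C6 and C8, with C8 now a methylene end carrying no silicon. C9 now bears silicon, hydrogen, the aryl ring and that vinyl group, four different substituents, and it is drawn with one configuration.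

Of this reaction's class 34 reactions are computed by us and summarised on a card (the numbers of one class's reactions, counted together); each is, as drawn, a 1,3-silyl shift of an allylsilane; they all start from an allylsilane with an (E) group at position 3 and three fluorines on silicon. A barrier counts from the minimum at the reactant end of the path; all energies are electronic, at ωB97M-V/def2-TZVP//B3LYP-D3(BJ)/def2-SVP in the gas phase. 47.0 kcal/mol is the card's median barrier, and 44.6 kcal/mol to 50.2 kcal/mol holds eight of ten of its barriers. Estimating each member by the median of all the others gives a mean absolute error of 1.5 kcal/mol, and 71% of the members come out within two kcal/mol. For this reaction the estimate, the median of the other members, is 47.0 kcal/mol. The barrier that the calculation finds for this reaction is 47.0 kcal/mol. This reaction's barrier falls inside the span of eight of ten of the card's barriers. The estimate came out exactly right, to the tenth; the card's mean error is 1.5 kcal/mol. At the saddle point, the card has Si1-C9 between 2.14 Å and 2.20 Å in eight of ten reactions and estimates 2.18 Å; calculated: 2.19 Å; the card has Si1-C8 between 2.15 Å and 2.23 Å in eight of ten reactions and estimates 2.21 Å; calculated: 2.23 Å.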